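`C[C:9](=[O:6])[C:2](c1ncco1)=[C:8]=[O:4].C[CH:3]=[O:5]`

One group changes between these two reactions: the group on C2 is oxazol-2-yl in one member and 1,3-dioxolan-2-yl in the other. The oxazol-2-yl member runs as `C[C:9](=[O:6])[C:2](c1ncco1)=[C:8]=[O:4].C[CH:3]=[O:5]>>C[C:9]1=[C:2](c2ncco2)[C:8](=[O:4])[O:5][C@H:3](C)[O:6]1`. The 1,3-dioxolan-2-yl member starts from `C[C:9](=[O:6])[C:2](C1OCCO1)=[C:8]=[O:4]` and meets the same aldehyde, `CC=O`. Both groups are five-membered rings, each joined to C2 through the ring carbon between two heteroatoms: oxygen and nitrogen in the oxazol-2-yl group, two oxygens in the 1,3-dioxolan-2-yl group. The first ring is drawn with double bonds, and the second has none.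

Two bonds form, O6-C3 and C8-O5, and they close a new ring of six atoms. C2 takes on no new partner. In the drawing, C9-C2 rises to a double bond, and C2-C8, C9-O6 and C3-O5 each drop to a single bond. The changed group therefore sits next to C8, which gains a bond to O5, and next to C9, which carries O6.

What does the swap do to the barrier? Does it reach C8-O5, beside the group, or also O6-C3, at the other end of the new ring? How evenly do the two bonds come in?

What follows is electronic energy at ωB97M-V/def2-TZVP on geometries from B3LYP-D3(BJ)/def2-SVP in the gas phase wherever nothing else is named, with each barrier counted from the separated molecules. The calculation gives a barrier for the oxazol-2-yl member of 5.8 kcal/mol in electronic energy above the separated molecules at ωB97M-V/def2-TZVP//B3LYP-D3(BJ)/def2-SVP in the gas phase. Beside it stands a barrier for the 1,3-dioxolan-2-yl member of 6.8 kcal/mol in electronic energy above the separated molecules at ωB97M-V/def2-TZVP//B3LYP-D3(BJ)/def2-SVP in the gas phase. Set side by side, the barrier in electronic energy above the separated molecules at ωB97M-V/def2-TZVP//B3LYP-D3(BJ)/def2-SVP in the gas phase of the oxazol-2-yl member lies 1.1 kcal/mol below that of the 1,3-dioxolan-2-yl member.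

Now for the two saddle points. The bond orders are of Wiberg's kind, in the IAO basis, at B3LYP-D3(BJ)/def2-SVP. On where they stand along the path, the transition state is early in both members.

Start with C8-O5, the new bond beside the changed group, and with the mean of the two new bonds. Here the two members are about the same in the mean share of their change in bond order that the two forming bonds have made and the share of its change in bond order that C8-O5 has made, all at the transition state.

The next bond to ask about is O6-C3, at the far end of the new ring. For this bond, the share of its change in bond order that O6-C3 has made at the transition state of the 1,3-dioxolan-2-yl member, 20%, is larger than that at the transition state of the oxazol-2-yl member, 13%.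

How evenly do the two new bonds change in each member? The synchronicity at the transition state of the 1,3-dioxolan-2-yl member, 0.90, is larger than that at the transition state of the oxazol-2-yl member, 0.72.

And where does the step end, once the ring has closed? The reaction energy in electronic energy between the separate, relaxed molecules of the two sides at ωB97M-V/def2-TZVP//B3LYP-D3(BJ)/def2-SVP in the gas phase for the 1,3-dioxolan-2-yl member, -33.3 kcal/mol, and that for the oxazol-2-yl member, -32.5 kcal/mol, are about the same.

A second pair of barriers stands beside the first: the barrier in electronic energy above the separated molecules at B3LYP-D3(BJ)/def2-SVP in the gas phase for the 1,3-dioxolan-2-yl member, 1.3 kcal/mol, and that for the oxazol-2-yl member, 1.0 kcal/mol, are about the same.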